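What happens to the atoms when this ketene meets this alkyne, and how high is the barrier of that step?

Start with the groups on the reacting atoms, which you can read straight off the reaction as drawn: `O=[C:4]=[CH2:1].FC(F)[C:3]#[CH:5]>>O=[C:4]1[CH2:1][C:3](C(F)F)=[CH:5]1`. As drawn, from left to right, this step is a [2+2] cycloaddition of a ketene with an alkyne to a cyclobutenone.

Take the ketene, `[CH2:1]=[C:4]=O`, a chain of two carbons and an oxygen. C1 is a methylene end: it bears two hydrogens and a double bond to C4. C4 bears no hydrogen at all. Its other double bond goes to the oxygen, and that oxygen takes part in no bond change. Now the alkyne, `[CH:5]#[C:3]C(F)F`. Its triple bond joins C3 and C5. C5 is the terminal carbon and bears one hydrogen. C3 bears the difluoromethyl group, a carbon with two fluorines and one hydrogen, and that group stays on C3 through the step.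

Four carbons react: C1 and C4 from the ketene, C3 and C5 from the alkyne. Two bonds form. C1-C3 forms between the methylene end and the carbon that bears the difluoromethyl group. C4-C5 forms between the carbon that bears the oxygen and the terminal carbon with its hydrogen. Two further bonds change order and stay in place: C1-C4 drops to a single bond, and C5-C3 drops from a triple to a double bond. Nothing breaks outright, and the product holds every atom of both molecules.

What is new in the product, `O=[C:4]1[CH:5]=[C:3](C(F)F)[CH2:1]1`, is a four-membered carbon ring. C1 is now a ring methylene between C4 and C3, and the one double bond of the ring lies between C3 and C5.

Electronic energies in the gas phase, barriers from the separated molecules; both levels on geometries from B3LYP-D3(BJ)/def2-SVP. The barrier of this step: 30.3 kcal/mol at B3LYP/def2-SVP; 25.9 kcal/mol at B3LYP-D3(BJ)/def2-SVP; the move, -4.4 kcal/mol. The 65 steps of its class computed alike show -5.9 kcal/mol in the median for that change, eight of ten between -7.9 kcal/mol and -4.7 kcal/mol: this step lies over the upper end of that span. Add the class's median to a barrier at B3LYP/def2-SVP: in eight of ten or more of these steps the sum lay within 2.0 kcal/mol of the barrier at B3LYP-D3(BJ)/def2-SVP; on a next step of the class allow for as much. On this step itself 30.3 kcal/mol with the median added gives 24.4 kcal/mol, 1.5 kcal/mol from the 25.9 kcal/mol at B3LYP-D3(BJ)/def2-SVP: within that allowance; that allowance is the span's longer side: a step can lie beyond the nearer end of the span and within the allowance; with nothing added the two barriers lie 4.4 kcal/mol apart; this step is one of the 65 steps counted.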